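Which bonds have to be made and broken in `C[c:4]1[n:7][n:2][n:8](-c2ccco2)[n:6]1>>C[C:4]#[N+:6][N-:8]c1ccco1.[N:7]#[N:2]`, and what should I allow for on its barrier?

As drawn, from left to right, this step is a loss of dinitrogen from a 2,5-disubstituted tetrazole to a nitrile imine.

Let us take the bonds one at a time. C4-N7 and N8-N2 are the two that break, and both belong to the ring of the reactant, `Cc1nnn(-c2ccco2)n1`. No bond forms between atoms that were apart in the reactant: each pair joined in the products is already joined there.

To see where the two breaking bonds lie, read the ring round from its labels. It has five atoms, one carbon and four nitrogens, in the sequence C4, N7, N2, N8, N6, and N6 closes back onto C4. C4 therefore has a nitrogen on each side, N7 and N6, and N8 stands between N2 and N6. The bonds C4-N7 and N8-N2 flank the pair N7 and N2, which stay joined to each other.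

Now look at what sits on the ring. C4 bears a methyl group. N8 bears a furan ring, a second ring of five atoms with four carbons and one oxygen, attached through the carbon next to its oxygen. The reactant is drawn with no formal charges.

N7 and N2 leave as `[N:7]#[N:2]`, with N2-N7 drawn as a triple bond. The other three ring atoms remain as the open chain `C[C:4]#[N+:6][N-:8]c1ccco1`. In it, C4-N6 is drawn as a triple bond, N6 carries a formal positive charge, and N8 carries a formal negative charge.

On geometries from B3LYP-D3(BJ)/def2-SVP throughout: electronic energies in the gas phase, with barriers from the reactant at its lowest located minimum.

33.3 kcal/mol at B3LYP-D3(BJ)/def2-SVP, 30.1 kcal/mol at B3LYP-D3(BJ)/def2-TZVP: this step's barrier moves by -3.2 kcal/mol between the two.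

Eight of ten of the 125 steps of its class computed alike show a move between -3.8 kcal/mol and -3.2 kcal/mol, with a median of -3.5 kcal/mol: this step lies at the upper edge of that span.

In eight of ten or more of these steps the class's median, added to the barrier at B3LYP-D3(BJ)/def2-SVP, gave the barrier at B3LYP-D3(BJ)/def2-TZVP to within 0.3 kcal/mol: on a next step of the class computed alike allow for that much.

This step's own sum, 29.8 kcal/mol, misses its barrier at B3LYP-D3(BJ)/def2-TZVP by 0.3 kcal/mol: within the allowance.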